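The forecaster saw one drawing and nothing else: `O=[S:6]1(=O)[CH2:5][CH:8]=[C:3](c2ncco2)[C@@H:7]1c1ccccc1>>O=[S:6]=O.c1ccc(/[CH:7]=[C:3](/c2ncco2)[CH:8]=[CH2:5])cc1`. The forecaster reasoned that the phenyl group on C7 would weaken C7-S6 selectively, because that group should delocalize the electron density developing at C7.

What does the drawing itself give? The ring on the left has five atoms: S6, C5, C8, C3 and C7. C5 is a methylene carbon, C7 carries the phenyl group, and C3 carries the oxazolyl group. On the right of the arrow sulfur dioxide stands apart from the carbon chain, and both C5-S6 and C7-S6 break. C5-C8 and C3-C7 each rise to a double bond, and C8-C3 drops to a single bond.

The step drawn here, read from left to right, is a cheletropic loss of sulfur dioxide from a 3-sulfolene to a diene.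

What would the substituents do to the height of the climb? The forecaster reasoned that the oxazolyl group on C3 would conjugate with the emerging diene and with the phenyl group. It reasoned that this conjugation would stabilize the product side and pull the barrier down from that of an unsubstituted ring. The weakening at C7 should pull the same way. The forecaster judged that these two effects would fix its figure for the barrier.

And the lengths? The forecaster expected C7-S6 at the saddle point to be considerably longer than C5-S6. The forecaster pictured the saddle point as central. It reasoned that both bonds would have lengthened substantially before the sulfur dioxide could get free, and that the ring framework would still be recognizable.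

What has to be known next is what the two bonds to sulfur actually measure. On the methylene side the calculation has C5-S6 at 1.84 Å at the reactant end of the path and C5-S6 at 2.39 Å at the transition state. The forecast of 2.25 Å for C5-S6 came out 0.14 Å too short, which counts as a hit. On the side of the phenyl group the path runs through C7-S6 at 1.88 Å at the reactant end of the path and C7-S6 at 2.29 Å at the transition state. The forecast of 2.60 Å for C7-S6 came out 0.31 Å too long. Set side by side at the saddle point, C5-S6 at the transition state, 2.39 Å, is longer than C7-S6, 2.29 Å. The forecast that C7-S6 would be the longer of the two does not hold.

A distance alone leaves open how much bond remains, and that question needs a definition. Charges are IAO charges and bond orders are Wiberg bond orders in the IAO basis, at B3LYP-D3(BJ)/def2-SVP. For the two bonds to sulfur, the bond order of C5-S6 at the transition state, 0.30, and that of C7-S6, 0.35, are about the same. The carbon frame at the saddle point shows a C5-C8 bond order of 1.42 at the transition state, a C3-C7 bond order of 1.25 and a C8-C3 bond order of 1.42. Expressed as progress, C5-S6 stands at 59% of its change in bond order, and C7-S6 stands at 53% of its change in bond order. On average the two breaking bonds stand at 56% of their change in bond order. On the look of the saddle point, the blind forecast that the transition state would be central holds: the transition state is central. Along the path the bonds change in one stage.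

Does the sulfur carry the same charge on the way? The calculation has S6 with a charge of 1.89 e at the reactant end of the path and S6 with a charge of 1.50 e at the transition state. The methylene end shows C5 with a charge of -0.44 e at the reactant end of the path and C5 with a charge of -0.31 e at the transition state.

The remaining question is the energy, and an energy means nothing until its convention is named. The level is ωB97M-V/def2-TZVP//B3LYP-D3(BJ)/def2-SVP in the gas phase and the energies are given in free energy (low modes after Grimme, 1 atm), unless something else is named; a barrier is counted from the reactant at its lowest located minimum. Where do the two ends of the step lie against each other? Here the calculation places a 2.1 kcal/mol reaction energy in free energy (low modes after Grimme, 1 atm) between the separate, relaxed molecules of the two sides at ωB97M-V/def2-TZVP//B3LYP-D3(BJ)/def2-SVP in the gas phase.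

Does a surrounding medium shift the climb? Going from the gas phase to the SMD (solvation model based on density) continuum model of acetonitrile at B3LYP-D3(BJ)/def2-SVP, in electronic energy, raises the barrier, counted from the reactant at its lowest located minimum, by 2.9 kcal/mol. Going from the gas phase to the SMD (solvation model based on density) continuum model of toluene at B3LYP-D3(BJ)/def2-SVP, in electronic energy, raises the barrier, counted from the reactant at its lowest located minimum, by 1.2 kcal/mol.

And how high is the climb itself, and how much does the answer depend on the method? On the geometries optimised at B3LYP-D3(BJ)/def2-SVP, the saddle point's and those of the minima on both sides, the barrier in free energy (low modes after Grimme, 1 atm) above the reactant at its lowest located minimum in the gas phase comes to 16.8 kcal/mol at B3LYP-D3(BJ)/def2-SVP, 22.2 kcal/mol at B3LYP-D3(BJ)/def2-TZVP, 26.4 kcal/mol at M06-2X/6-31G(d), 29.6 kcal/mol at PBE0-D3(BJ)/def2-TZVP and 31.7 kcal/mol at ωB97M-V/def2-TZVP. The blind forecast of 30.0 kcal/mol for the barrier in free energy (low modes after Grimme, 1 atm) above the reactant at its lowest located minimum at ωB97M-V/def2-TZVP//B3LYP-D3(BJ)/def2-SVP in the gas phase came out 1.7 kcal/mol too low, which counts as a hit.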